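Before trusting any barrier, look at what the drawing itself says. In `C[C:5](C)=[CH:3]/[C:9](O)=[CH:8]/N` the carbon C5 carries two methyl groups and is double-bonded to C3. C3 bears one hydrogen and is linked by a single bond to C9, which holds the hydroxyl group. C9 is double-bonded to C8, and C8 bears the amino group and one hydrogen. The product is `C[C:5]1(C)[CH:3]=[C:9](O)[CH:8]1N`. To get there, C5-C8 forms and closes the chain on itself. C5-C3 drops to a single bond, C9-C8 drops to a single bond, and C9-C3 rises to a double bond. At the saddle point the reacting atoms C5, C3, C9 and C8 form a ring of four atoms.

That much is plain reading. What has to be known next is a convention, or any energy is meaningless: energies are given in electronic energy at B3LYP-D3(BJ)/def2-SVP in the gas phase, unless something else is named, and a barrier is counted from the minimum at the reactant end of the path. The saddle point and the minima on both sides were optimised there, and every other level is a single point on those structures.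

Now the questions. How much of the barrier depends on the level named with it? Which way does each change of level push the number? What does the dispersion term alone do?

Take the dispersion term at the start of the list: at B3LYP-D3(BJ)/def2-SVP, in electronic energy, the D3(BJ) dispersion term lowers the barrier, counted from the minimum at the reactant end of the path, by 1.3 kcal/mol. Next comes a change of level away from the one that gave the structures: going from B3LYP-D3(BJ)/def2-SVP to M06-2X/def2-TZVP//B3LYP-D3(BJ)/def2-SVP, in electronic energy in the gas phase, raises the barrier, counted from the minimum at the reactant end of the path, by 2.5 kcal/mol. For the remaining level the calculation says that going from B3LYP-D3(BJ)/def2-SVP to ωB97M-V/def2-TZVP//B3LYP-D3(BJ)/def2-SVP, in electronic energy in the gas phase, raises the barrier, counted from the minimum at the reactant end of the path, by 1.1 kcal/mol.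

With the shifts known, how high is the climb itself at each level? The calculation finds that, keeping the structures of the saddle point and of the minima on both sides as B3LYP-D3(BJ)/def2-SVP gave them, the barrier in electronic energy above the minimum at the reactant end of the path in the gas phase is 36.9 kcal/mol at B3LYP-D3(BJ)/def2-SVP, 38.2 kcal/mol at B3LYP/def2-SVP, 39.4 kcal/mol at M06-2X/def2-TZVP and 38.1 kcal/mol at ωB97M-V/def2-TZVP.

One question is still open: where does the ring-closed product lie against the open chain? At the level of the structures the calculation gives a reaction energy in electronic energy between the minima at the two ends of the path at B3LYP-D3(BJ)/def2-SVP in the gas phase that comes to 12.4 kcal/mol. With the dispersion term left out it gives a reaction energy in electronic energy between the minima at the two ends of the path at B3LYP/def2-SVP//B3LYP-D3(BJ)/def2-SVP in the gas phase that comes to 13.5 kcal/mol. The next level gives a reaction energy in electronic energy between the minima at the two ends of the path at M06-2X/def2-TZVP//B3LYP-D3(BJ)/def2-SVP in the gas phase that comes to 10.6 kcal/mol. The remaining one gives a reaction energy in electronic energy between the minima at the two ends of the path at ωB97M-V/def2-TZVP//B3LYP-D3(BJ)/def2-SVP in the gas phase that comes to 8.1 kcal/mol.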